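Let us begin with what the drawing gives us. On the board we have two molecules, the nitrone `CC/[CH:8]=[N+:3](/C)[O-:2]` and the alkyne `CO[C:6]#[C:4]C`. In the nitrone, C8 carries an ethyl group and a hydrogen and is double-bonded to N3. N3 carries a methyl group and O2, with a positive formal charge on N3 and a negative one on O2. In the alkyne, the triple bond joins C6, which bears the methoxy group, to C4, which bears a methyl group.

So the nitrone offers us two ends, C8 and O2, and the alkyne offers two ends, C6 and C4. Each end of the one takes an end of the other, so a ring of five atoms closes, and there are two ways to do the pairing. We can write the whole of one way as `CC/[CH:8]=[N+:3](/C)[O-:2].CO[C:6]#[C:4]C>>CC[C@H:8]1[N:3](C)[O:2][C:4](C)=[C:6]1OC`: C8-C6 forms and O2-C4 forms, giving `CC[C@@H:8]1[C:6](OC)=[C:4](C)[O:2][N:3]1C`. We call this the methoxy-bearing carbon at carbon path. In its ring, C6 is bonded to C8. The other way is `CC/[CH:8]=[N+:3](/C)[O-:2].CO[C:6]#[C:4]C>>CC[C@H:8]1[N:3](C)[O:2][C:6](OC)=[C:4]1C`: C8-C4 forms and O2-C6 forms, giving `CC[C@@H:8]1[C:4](C)=[C:6](OC)[O:2][N:3]1C`. We call this the methoxy-bearing carbon at oxygen path, and in its ring C6 carries two oxygens, O2 and the methoxy oxygen. Both rings have the same drawn changes elsewhere: C8-N3 drops to a single bond, and the triple bond between C4 and C6 is drawn as a double bond in the ring.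

What would one look for in these structures with no computer at hand? The forecaster reasoned that the lone pair on the methoxy oxygen would push electron density onto C4 and leave C6 as the electron-poor end. It reasoned that the nitrone would be electrophilic at C8 and nucleophilic at O2. The forecaster judged that C8 on C4 and O2 on C6 would be the matched pairing, and that the reverse pairing would be mismatched. The forecaster expected that the methoxy-bearing carbon at oxygen path would have the lower barrier.

The setting, unless another is named: electronic energy, ωB97M-V/def2-TZVP//B3LYP-D3(BJ)/def2-SVP, the gas phase, with a barrier measured from the separated molecules. The blind forecast that the methoxy-bearing carbon at oxygen path would have the lower barrier does not hold: the barrier in electronic energy above the separated molecules at ωB97M-V/def2-TZVP//B3LYP-D3(BJ)/def2-SVP in the gas phase on the methoxy-bearing carbon at carbon path, 14.3 kcal/mol, and that on the methoxy-bearing carbon at oxygen path, 13.8 kcal/mol, are about the same.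

Now let us walk each path up to its saddle point and look at the two new bonds. The bond orders are of Wiberg's kind, in the IAO basis, at B3LYP-D3(BJ)/def2-SVP. We take the methoxy-bearing carbon at carbon path to begin with. C8-C6 stands at 33% of its change in bond order at the transition state of the methoxy-bearing carbon at carbon path, and O2-C4 stands at 25% of its change in bond order. Now we move across the board to the methoxy-bearing carbon at oxygen path. C8-C4 stands at 32% of its change in bond order at the transition state of the methoxy-bearing carbon at oxygen path, and O2-C6 stands at 23% of its change in bond order. Let us set these two saddle points next to each other. The two paths are about the same in the mean share of their change in bond order that the two forming bonds have made and the synchronicity, all at the transition state. And where do they stand along the way from the starting molecules to the rings? In the calculation, the transition state is early in both paths.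

Back to the two barriers, now as a gap: the barrier in electronic energy above the separated molecules at ωB97M-V/def2-TZVP//B3LYP-D3(BJ)/def2-SVP in the gas phase of the methoxy-bearing carbon at oxygen path and that of the methoxy-bearing carbon at carbon path lie 0.5 kcal/mol apart, which counts as about the same. The methoxy-bearing carbon at oxygen path and the methoxy-bearing carbon at carbon path lie too close to name a winner.

Beyond the saddle points lie the two rings we drew at the start. The reaction energy in electronic energy between the separate, relaxed molecules of the two sides at ωB97M-V/def2-TZVP//B3LYP-D3(BJ)/def2-SVP in the gas phase on the methoxy-bearing carbon at oxygen path, -58.7 kcal/mol, is lower than that on the methoxy-bearing carbon at carbon path, -54.3 kcal/mol.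

We finish with the energies at the level of the geometries themselves, where the barrier in electronic energy above the separated molecules at B3LYP-D3(BJ)/def2-SVP in the gas phase on the methoxy-bearing carbon at carbon path, 9.6 kcal/mol, is higher than that on the methoxy-bearing carbon at oxygen path, 8.5 kcal/mol.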